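`COC[S@:5]([CH2:4][C:8](C)=[CH2:7])=[N:1]C(C)=O`

I start with what sits on the sulfur. S5 carries a methoxymethyl group, the methylene carbon C4 and a double bond to N1. N1 carries an acetyl group. C4 leads on to C8, which bears a methyl group and a double bond to the terminal methylene carbon C7. N1, S5, C4, C8 and C7 make a chain of five atoms.

Here is the step as drawn: `COC[S@:5]([CH2:4][C:8](C)=[CH2:7])=[N:1]C(C)=O>>COC[S:5][N:1](C(C)=O)[CH2:7][C:8](C)=[CH2:4]`

Now I read off the changes. C4-S5 breaks. C7-N1 forms, and this new bond joins the two ends of my chain. C7-C8 drops to a single bond. C8-C4 rises to a double bond. The sulfur-nitrogen bond stays, drawn single in the product. Nitrogen ends up on C7, and C4 becomes the new terminal methylene.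

As drawn, from left to right, this step is a [2,3] rearrangement of an allyl sulfilimine to an N-allyl sulfenamide.

I fix the geometry next. The saddle point and the minima on both sides were optimised at B3LYP-D3(BJ)/def2-SVP, and every other level is a single point on those geometries. How high is the barrier at the geometry's own level? What do the two single points give? Which way does each differ from the geometry's own level, and by how much?

I set the convention now: the level is B3LYP-D3(BJ)/def2-SVP in the gas phase, the energies are given in electronic energy and a barrier is counted from the reactant at its lowest located minimum, unless something else is named. I begin with a barrier of 16.6 kcal/mol at B3LYP-D3(BJ)/def2-SVP in the gas phase, in electronic energy, above the reactant at its lowest located minimum. That is my reference, and I move on. One single point carries a barrier of 22.4 kcal/mol at M06-2X/6-311+G(d,p)//B3LYP-D3(BJ)/def2-SVP in the gas phase, in electronic energy, above the reactant at its lowest located minimum. The other single point carries a barrier of 22.8 kcal/mol at ωB97X-D/def2-SVP//B3LYP-D3(BJ)/def2-SVP in the gas phase, in electronic energy, above the reactant at its lowest located minimum.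

Now the reaction energies, in the same order. My reference here is a -29.1 kcal/mol reaction energy at B3LYP-D3(BJ)/def2-SVP in the gas phase, in electronic energy, between the reactant and the product, each at its lowest located minimum. Next comes a -27.8 kcal/mol reaction energy at M06-2X/6-311+G(d,p)//B3LYP-D3(BJ)/def2-SVP in the gas phase, in electronic energy, between the reactant and the product, each at its lowest located minimum. Then I write down a -32.0 kcal/mol reaction energy at ωB97X-D/def2-SVP//B3LYP-D3(BJ)/def2-SVP in the gas phase, in electronic energy, between the reactant and the product, each at its lowest located minimum.

That leaves the shifts in the barrier, and I keep the same order of levels. For the first single point, set against B3LYP-D3(BJ)/def2-SVP, M06-2X/6-311+G(d,p)//B3LYP-D3(BJ)/def2-SVP raises the barrier, counted from the reactant at its lowest located minimum, by 5.8 kcal/mol; both barriers are in electronic energy in the gas phase. For the second single point, set against B3LYP-D3(BJ)/def2-SVP, ωB97X-D/def2-SVP//B3LYP-D3(BJ)/def2-SVP raises the barrier, counted from the reactant at its lowest located minimum, by 6.2 kcal/mol; both barriers are in electronic energy in the gas phase.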